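Let us start with what stands on the board. The dipole `Cl[C:1]#[N+:3][O-:6]` carries a chlorine on C1, then N3 with its formal positive charge and O6 with its formal negative charge. The alkene `C[C:5](C)=[CH:9]Cl` has two methyl groups on C5 and a chlorine and a hydrogen on C9. In the product `C[C:5]1(C)[C:1](Cl)=[N:3][O:6][C@H:9]1Cl` we see a ring of five atoms as drawn. C1-C5 forms and O6-C9 forms. C1-N3 drops to a double bond, and C5-C9 drops to a single bond. C5 ends up with four carbon neighbours, and C9 bears oxygen and chlorine side by side.

What would one say with only these drawings? The forecaster reasoned that both new bonds close in one step, paid for by two pi bonds. It reasoned that C5 with its two methyl groups should be hard for the dipole to approach. The forecaster judged both partners to be poor in electrons (probably a mistake for the alkene, whose donating methyl groups offset the pull of its chlorine), so that the barrier should come largely from bending the linear dipole and pyramidalising the alkene carbons. The barrier was therefore expected to lie somewhat above that of a plain nitrile oxide with ethylene. For the reaction energy the forecaster expected a strong release from two new sigma bonds in an easy ring, and it thought that the substituted ring and the loss of a stabilised alkene would temper that release.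

Now we need energies, and a convention for them: the level is ωB97M-V/def2-TZVP//B3LYP-D3(BJ)/def2-SVP in the gas phase and the energies are given in electronic energy, unless something else is named; a barrier is counted from the separated molecules. For the approach of the two molecules the calculation gives a barrier of 12.9 kcal/mol in electronic energy above the separated molecules at ωB97M-V/def2-TZVP//B3LYP-D3(BJ)/def2-SVP in the gas phase. On that height, the blind forecast of 14.0 kcal/mol for the barrier in electronic energy above the separated molecules at ωB97M-V/def2-TZVP//B3LYP-D3(BJ)/def2-SVP in the gas phase came out 1.1 kcal/mol too high, which counts as a hit. Across the whole step we find a reaction energy of -61.0 kcal/mol in electronic energy between the separate, relaxed molecules of the two sides at ωB97M-V/def2-TZVP//B3LYP-D3(BJ)/def2-SVP in the gas phase. The blind forecast of -40.0 kcal/mol for the reaction energy in electronic energy between the separate, relaxed molecules of the two sides at ωB97M-V/def2-TZVP//B3LYP-D3(BJ)/def2-SVP in the gas phase came out 21.0 kcal/mol too high.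

From where do we count? The two partners can meet in a complex, and from that zero the same saddle point shows a barrier of 17.0 kcal/mol in electronic energy above the complex of the two partners at ωB97M-V/def2-TZVP//B3LYP-D3(BJ)/def2-SVP in the gas phase. At the level of the geometry itself, counted from the complex of the two partners the barrier in electronic energy at B3LYP-D3(BJ)/def2-SVP in the gas phase is 6.4 kcal/mol higher than counted from the separated molecules. The depth of the complex is no sharp number here: in a double-zeta basis close partners borrow each other's basis functions, and that lowers both the complex and the transition state by a few kcal/mol against the separated molecules.

Next we keep the geometries and change the level: keeping the structures of the saddle point and of the minima on both sides as B3LYP-D3(BJ)/def2-SVP gave them, the barrier in electronic energy above the separated molecules in the gas phase is 7.1 kcal/mol at B3LYP-D3(BJ)/def2-SVP, 8.1 kcal/mol at PBE0-D3(BJ)/def2-SVP, 10.6 kcal/mol at PBE0-D3(BJ)/def2-TZVP and 12.9 kcal/mol at ωB97M-V/def2-TZVP. Taking one pair out of that row, set against B3LYP-D3(BJ)/def2-SVP, PBE0-D3(BJ)/def2-TZVP//B3LYP-D3(BJ)/def2-SVP raises the barrier, counted from the separated molecules, by 3.5 kcal/mol, both in electronic energy in the gas phase.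

The medium comes at the end of our round. For the polar solvent, going from the gas phase to a conductor-like polarizable continuum model of acetonitrile at B3LYP-D3(BJ)/def2-SVP, in electronic energy, raises the barrier, counted from the separated molecules, by 1.6 kcal/mol, whereas going from the gas phase to the SMD (solvation model based on density) continuum model of acetonitrile at B3LYP-D3(BJ)/def2-SVP, in electronic energy, moves the barrier, counted from the separated molecules, by 0.7 kcal/mol, which counts as about the same. With the other solvent on the board, going from the gas phase to a conductor-like polarizable continuum model of toluene at B3LYP-D3(BJ)/def2-SVP, in electronic energy, moves the barrier, counted from the separated molecules, by 0.9 kcal/mol, which counts as about the same, and going from the gas phase to the SMD (solvation model based on density) continuum model of toluene at B3LYP-D3(BJ)/def2-SVP, in electronic energy, moves the barrier, counted from the separated molecules, by 0.8 kcal/mol, which counts as about the same.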